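The bonds that have to be made and broken in `CCOC(=O)C[C:6]([CH2:8]C(=O)OCC)=[O+:7][O-:2]>>CCOC(=O)C/[C:6](=[CH:8]\C(=O)OCC)[O:7][OH:2]` are H8-O2, which forms, and H8-C8, which breaks. As drawn, from left to right, this step is a 1,4-shift of a hydrogen from the syn alkyl group of a carbonyl oxide to its end oxygen. The reactant is a carbonyl oxide: C6 is doubly bonded to O7, O7 carries the formal positive charge, and the terminal O2, singly bonded to O7, carries the formal negative charge. C6 bears two alkyl groups of the same constitution, each a methylene carbon carrying an ethyl ester group. One of these methylene carbons is the labelled C8, which holds H8, a second hydrogen and its ester group; the other carries no label. The two atoms that exchange H8 are not bonded to each other: C8 and O2 are linked through C6 and O7. The product is a vinyl hydroperoxide with no formal charges. C8-C6 rises to a double bond, C6-O7 drops to a single bond, and O2 now bears the former H8. C8 is left with one hydrogen and its ester group; C6 bears O7 and the unlabelled methylene carbon, which the drawing places on the same side of the C8-C6 double bond as the ester group on C8. At the saddle point the shape is s-cis: the carbonyl group of the ester on C8 has its oxygen on the same side of its bond to C8 as the forming double bond C8-C6. The geometries come from B3LYP-D3(BJ)/def2-SVP; the barriers, electronic energies in the gas phase, count from the reactant at its lowest located minimum. 12.8 kcal/mol at M06-2X/def2-TZVP, 12.0 kcal/mol at ωB97M-V/def2-TZVP: this step's barrier moves by -0.8 kcal/mol between the two. The moves of 63 steps computed alike in its class have the median -1.0 kcal/mol; eight of ten of those steps lie between -1.2 kcal/mol and -0.7 kcal/mol: this step lies inside that span. What carries over to a next step computed alike is the barrier at M06-2X/def2-TZVP plus the class's median, with an allowance of 0.3 kcal/mol, as an estimate of the barrier at ωB97M-V/def2-TZVP: in eight of ten cases or more a counted step stayed within the allowance. Left as it stands, this step's 12.8 kcal/mol at M06-2X/def2-TZVP lies 0.8 kcal/mol from its barrier at ωB97M-V/def2-TZVP; adding the median gives 11.8 kcal/mol and leaves 0.2 kcal/mol: within the allowance. This step belongs to the 63 steps counted.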